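What happens to the bonds when this sulfine meets this alkyne, and how high is the barrier of that step?

Begin with the groups at the reacting atoms in the reaction as drawn: `C[C:8](C)=[S+:6][O-:9].O=[N+]([O-])c1ccc([C:5]#[CH:4])cc1>>C[C:8]1(C)[S:6][O:9][CH:4]=[C:5]1c1ccc([N+](=O)[O-])cc1`. The step drawn here, read from left to right, is a 1,3-dipolar cycloaddition of a sulfine (a thiocarbonyl oxide) to an alkyne.

The sulfine `C[C:8](C)=[S+:6][O-:9]` is a chain of three heavy atoms, C8, S6 and O9, with two methyl groups on C8. C8 is joined to S6 by a double bond. S6 carries a formal positive charge and a single bond to O9, and O9 carries a formal negative charge. The two ends of this chain, C8 and O9, are the atoms that take up new bonds.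

The alkyne `[CH:4]#[C:5]c1ccc([N+](=O)[O-])cc1` is terminal. C4 bears a hydrogen, and C5 bears a benzene ring with a nitro group para to the alkyne. The triple bond C5-C4 is the reacting unit of this molecule.

Two bonds form in this step. C8-C5 forms between the carbon with the two methyl groups and the carbon with the aryl ring. O9-C4 forms between the oxygen and the terminal carbon. In the same step, C8-S6 drops to a single bond and C5-C4 drops to a double bond. At the saddle point the reacting atoms C8, S6, O9, C4 and C5 form a ring of five atoms.

The product `C[C:8]1(C)[S:6][O:9][CH:4]=[C:5]1c1ccc([N+](=O)[O-])cc1` has a new five-membered ring of one sulfur, one oxygen and three carbons. In it, C8 bears both methyl groups, C5 bears the aryl ring and C4 keeps its hydrogen, and the formal charges on S6 and O9 are gone.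

Gas phase, electronic energies, barriers from the separated molecules; the geometries come from B3LYP-D3(BJ)/def2-SVP. Between B3LYP-D3(BJ)/def2-SVP and ωB97M-V/def2-TZVP this step's barrier moves by +12.9 kcal/mol: from 10.1 kcal/mol to 23.0 kcal/mol. For that change the class's median is +10.6 kcal/mol over 511 steps computed alike; eight of ten lie between +9.5 kcal/mol and +11.7 kcal/mol; this step lies over the upper end of that span. For a next step of this class computed alike: add the class's median to the barrier at B3LYP-D3(BJ)/def2-SVP and allow for 1.1 kcal/mol: so near the sum came to the barrier at ωB97M-V/def2-TZVP in eight of ten or more of these steps. Tried on this step: 20.7 kcal/mol expected, 23.0 kcal/mol found at ωB97M-V/def2-TZVP: off by 2.3 kcal/mol, outside the allowance.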